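`C[C:9](C)=[C:3]=O.COC(C)=[C:1]=[O:4]`

Two methyl groups sit on C9, and C9 is double-bonded to the central ketene carbon C3. In the other molecule, C1 is the central ketene carbon, it carries the oxygen O4, and its neighbouring carbon bears a methyl and a methoxy group. The reaction as drawn is `C[C:9](C)=[C:3]=O.COC(C)=[C:1]=[O:4]>>CO/C(C)=[C:1]1\[C:9](C)(C)[C:3](=O)[O:4]1`.

What changes in the bonds? As drawn, from left to right, this step is a [2+2] cycloaddition of two ketenes to a 4-alkylidene beta-lactone (the diketene type). C9-C1 forms and C3-O4 forms. C9-C3 drops to a single bond, and C1-O4 drops to a single bond. The product holds a four-membered ring with an exocyclic double bond.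

How high should the climb be, and how much energy should the step release? The forecaster reasoned that C9 would have to become a quaternary centre, and that this would push the barrier toward the higher end for such a step. The forecaster reasoned that trading two pi bonds for two new single bonds would be strongly favourable, and that the four-membered ring would take back part of the gain. It expected a clearly exothermic step overall.

So how high is the climb? The level is ωB97M-V/def2-TZVP//B3LYP-D3(BJ)/def2-SVP in the gas phase and the energies are given in electronic energy, unless something else is named; a barrier is counted from the separated molecules. The calculation gives an 11.8 kcal/mol barrier in electronic energy above the separated molecules at ωB97M-V/def2-TZVP//B3LYP-D3(BJ)/def2-SVP in the gas phase. On the height of this climb, the blind forecast of 29.0 kcal/mol for the barrier in electronic energy above the separated molecules at ωB97M-V/def2-TZVP//B3LYP-D3(BJ)/def2-SVP in the gas phase lies 17.2 kcal/mol over the calculated value.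

What do other levels give on the same structures? Keeping the structures of the saddle point and of the minima on both sides as B3LYP-D3(BJ)/def2-SVP gave them, the barrier in electronic energy above the separated molecules in the gas phase is 8.9 kcal/mol at B3LYP-D3(BJ)/def2-SVP, 8.5 kcal/mol at B3LYP-D3(BJ)/6-31G(d), 9.3 kcal/mol at M06-2X/6-31G(d), 10.6 kcal/mol at ωB97X-D/def2-SVP and 11.8 kcal/mol at ωB97M-V/def2-TZVP. In electronic energy in the gas phase, the change from B3LYP-D3(BJ)/def2-SVP to B3LYP-D3(BJ)/6-31G(d)//B3LYP-D3(BJ)/def2-SVP moves the barrier, counted from the separated molecules, by 0.3 kcal/mol, which counts as about the same, and in electronic energy in the gas phase, the change from B3LYP-D3(BJ)/def2-SVP to M06-2X/6-31G(d)//B3LYP-D3(BJ)/def2-SVP moves the barrier, counted from the separated molecules, by 0.4 kcal/mol, which counts as about the same. In electronic energy in the gas phase, the change from B3LYP-D3(BJ)/def2-SVP to ωB97X-D/def2-SVP//B3LYP-D3(BJ)/def2-SVP raises the barrier, counted from the separated molecules, by 1.7 kcal/mol.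

What does a surrounding continuum do to the climb? Going from the gas phase to a conductor-like polarizable continuum model of acetonitrile at B3LYP-D3(BJ)/def2-SVP, in electronic energy, lowers the barrier, counted from the separated molecules, by 4.3 kcal/mol, and going from the gas phase to the SMD (solvation model based on density) continuum model of acetonitrile at B3LYP-D3(BJ)/def2-SVP, in electronic energy, lowers the barrier, counted from the separated molecules, by 4.0 kcal/mol. Going from the gas phase to a conductor-like polarizable continuum model of toluene at B3LYP-D3(BJ)/def2-SVP, in electronic energy, lowers the barrier, counted from the separated molecules, by 2.2 kcal/mol, and going from the gas phase to the SMD (solvation model based on density) continuum model of toluene at B3LYP-D3(BJ)/def2-SVP, in electronic energy, lowers the barrier, counted from the separated molecules, by 1.2 kcal/mol.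

Where does the step lead? It ends with a reaction energy in electronic energy between the separate, relaxed molecules of the two sides at ωB97M-V/def2-TZVP//B3LYP-D3(BJ)/def2-SVP in the gas phase that comes to -43.7 kcal/mol. The blind forecast of -21.0 kcal/mol for the reaction energy in electronic energy between the separate, relaxed molecules of the two sides at ωB97M-V/def2-TZVP//B3LYP-D3(BJ)/def2-SVP in the gas phase lies 22.7 kcal/mol over the calculated value. The path itself comes with a reaction energy in electronic energy between the minima at the two ends of the path at ωB97M-V/def2-TZVP//B3LYP-D3(BJ)/def2-SVP in the gas phase that comes to -39.3 kcal/mol. Beside it stands a reaction energy in electronic energy between the minima at the two ends of the path at B3LYP-D3(BJ)/def2-SVP in the gas phase that comes to -36.1 kcal/mol.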